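We begin with what the forecaster could see: the two structures, the bonds that change, the level of theory and the medium. It could see no number from the calculation. Let us put the reaction as drawn on the board: `C[CH:4]=[N+:1]=[N-:2].CC(C)[C:3]1=[CH:7]CCC1>>CC(C)[C@@:3]12CCC[C@@H:7]1[N:2]=[N:1][C@H:4]2C`. As drawn, from left to right, this step is a 1,3-dipolar cycloaddition of a diazo compound to an alkene. Partner A is `C[CH:4]=[N+:1]=[N-:2]`, which bears N1, N2 and C4, and partner B is `CC(C)[C:3]1=[CH:7]CCC1`, which bears C3 and C7.

Reading the labels, we see that C4 carries a methyl group and a hydrogen. C3 carries an isopropyl group and shares the double bond of the five-membered ring with C7. Two bonds form, C4-C3 and N2-C7, and a new ring closes through N1 and N2.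

Now the forecaster's reasoning, which starts with the barrier. The forecaster reasoned that an alkene with only alkyl groups would offer no strong electronic bias. The forecaster thought the approach of the diazo carbon to C3 would add a cost, with the isopropyl group standing there. The methyl group on C4 was expected to add a little more. The forecaster inferred a barrier in free energy from these costs.

Next come the two new bonds. The forecaster reasoned that the nitrogen end would be the less nucleophilic one. It expected the carbon-carbon bond to lead, and it thought the substitution at C3 would push that bond back somewhat. C4-C3 should therefore be modestly shorter than N2-C7 at the transition state.

Last comes the position of the transition state. The forecaster reasoned that two sigma bonds would replace two pi bonds, so the step should be strongly exergonic. That should place the transition state early, with both forming bonds still long.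

Now we turn to the calculation, and first to its energies. What follows is free energy (harmonic, 1 M) at ωB97M-V/def2-TZVP on geometries from B3LYP-D3(BJ)/def2-SVP in the gas phase, with each barrier counted from the complex of the two partners, wherever nothing else is named. For the two partners at the top of the path, the 20.9 kcal/mol of electronic energy to distort partner A, the 9.6 kcal/mol of electronic energy to distort partner B and the electronic interaction energy of -16.8 kcal/mol between them add up to the barrier of 13.7 kcal/mol in electronic energy above the separated molecules at B3LYP-D3(BJ)/def2-SVP in the gas phase. The electronic distortion energy of partner A at B3LYP-D3(BJ)/def2-SVP in the gas phase, 20.9 kcal/mol, is larger than that of partner B, 9.6 kcal/mol. The step then comes out with a barrier of 26.7 kcal/mol at ωB97M-V/def2-TZVP//B3LYP-D3(BJ)/def2-SVP in the gas phase, in free energy (harmonic, 1 M), above the complex of the two partners. The blind forecast of 24.0 kcal/mol for the barrier in free energy (harmonic, 1 M) above the complex of the two partners at ωB97M-V/def2-TZVP//B3LYP-D3(BJ)/def2-SVP in the gas phase was 2.7 kcal/mol too low. Across the whole step the calculation has a reaction energy of -23.4 kcal/mol at ωB97M-V/def2-TZVP//B3LYP-D3(BJ)/def2-SVP in the gas phase, in free energy (harmonic, 1 M), between the minima at the two ends of the path.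

Let us look at the geometry. For the carbon-carbon bond, the optimised structures have a C4-C3 distance of 1.56 Å at the product end of the path, set against a C4-C3 distance of 2.30 Å at the transition state. The forecast of 2.20 Å for C4-C3 was 0.10 Å too short, which counts as a hit. On the nitrogen side we read an N2-C7 distance of 1.49 Å at the product end of the path, and then an N2-C7 distance of 2.23 Å at the transition state. The forecast of 2.45 Å for N2-C7 was 0.22 Å too long. The guess that C4-C3 would be shorter than N2-C7 at the transition state did not hold.

A convention comes in here: by bond order is meant the Wiberg bond order in the IAO basis, by charge the IAO charge, at B3LYP-D3(BJ)/def2-SVP. The two forming bonds carry a bond order of 0.34 for C4-C3 at the transition state and a bond order of 0.32 for N2-C7. Among the bonds already present, the structure has a bond order of 1.26 for C4-N1, a bond order of 1.51 for C3-C7 and a bond order of 2.25 for N1-N2. On the charge, partner A has given up 0.04 e of charge at the transition state, and partner B has taken up 0.04 e of charge at the transition state.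

How far have the new bonds come? C4-C3 has covered 35% of the way to its product bond order at the transition state, and N2-C7 has covered 32% of the way to its product bond order. On average the two forming bonds stand at 34% of their change in bond order. On the position of the transition state, the blind forecast that the transition state would be early holds: the transition state is early.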